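`Fc1cccc([N:5]=[N+:8]=[N-:3])c1.C[C:4](C)=[CH:1][N+](=O)[O-]`

Let us draw the ring of five atoms in which the bonds change: N5, N8 and N3 from the azide chain, then C4 and C1 from the alkene. Here is the whole step on the board: `Fc1cccc([N:5]=[N+:8]=[N-:3])c1.C[C:4](C)=[CH:1][N+](=O)[O-]>>C[C:4]1(C)[N:3]=[N:8][N:5](c2cccc(F)c2)[C@@H:1]1[N+](=O)[O-]`. As drawn, from left to right, this step is a 1,3-dipolar cycloaddition of an azide to an alkene.

Let us read the two sides in turn. On the left, `[N-:3]=[N+:8]=[N:5]c1cccc(F)c1` has N5 bonded to the fluorinated benzene ring, N8 in the middle of the chain with a formal positive charge, and N3 at the open end with a formal negative charge. Beside it, `C[C:4](C)=[CH:1][N+](=O)[O-]` has a carbon-carbon double bond between C1 and C4: C1 carries the nitro group and one hydrogen, and C4 carries two methyl groups. On the right, `C[C:4]1(C)[N:3]=[N:8][N:5](c2cccc(F)c2)[C@@H:1]1[N+](=O)[O-]` has all five atoms in one ring. N5 now holds the aryl group and C1, N3 is joined to C4, and N8 sits between N5 and N3.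

Two bonds form, N5-C1 and N3-C4. C1-C4 drops to a single bond, and N5-N8 drops to a single bond. The nitro group stays on C1 and the methyl groups stay on C4, so the new ring has a carbon with the nitro group next to a carbon with two methyl groups.

We have three things to settle: the height of the pass, its place on the path, and how far the forming bonds have come there. Before we write any energy, we fix the convention: unless something else is named, barriers are counted from the complex of the two partners and given in electronic energy, in the gas phase, at B3LYP-D3(BJ)/def2-SVP. For the bonds, the bond orders are of Wiberg's kind, in the IAO basis.

We keep our eyes on N5 and C1, and on N3 and C4, as we walk the path from the reactant end. 1% into the stretch of the path in which the bonds change, the electronic energy at B3LYP-D3(BJ)/def2-SVP in the gas phase stands at 10.9 kcal/mol above the complex of the two partners; N5-C1 is 2.53 Å long (bond order 0.05), N3-C4 is 2.50 Å long (0.06).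

How high is the pass on the way to N5-C1 and N3-C4? The calculation finds a barrier that comes to 22.3 kcal/mol above the complex of the two partners, in electronic energy at B3LYP-D3(BJ)/def2-SVP in the gas phase. Beside it we write a barrier that comes to 25.9 kcal/mol above the complex of the two partners, in electronic energy at ωB97M-V/def2-TZVP//B3LYP-D3(BJ)/def2-SVP in the gas phase. Where along the stretch does the pass for N5-C1 and N3-C4 lie? The transition state comes at 43% of the stretch of the path in which the bonds change. How far have N5-C1 and N3-C4 come at that point? Early or late is judged here by the bond orders: on average the two forming bonds have come 38% of their way at the transition state (early under 40%, late over 60%), which makes it early; the place on the way, in per cent of the stretch, is a second measure. The path runs in one stage.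

Then we turn to N5-C1 and N3-C4 on the other side of the pass. 98% into the stretch of the path in which the bonds change, the electronic energy at B3LYP-D3(BJ)/def2-SVP in the gas phase stands at 6.6 kcal/mol below the complex of the two partners; N5-C1 is 1.54 Å long (bond order 0.93), N3-C4 is 1.51 Å long (0.94). From the point at 98% of that stretch the energy has 14.5 kcal/mol yet to fall to the minimum at the product end of the path. The step comes out with a -21.1 kcal/mol reaction energy between the minima at the two ends of the path, in electronic energy at B3LYP-D3(BJ)/def2-SVP in the gas phase.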